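Take nothing on trust and start with the structures: `C[C:2](=O)[O:3]/[C:1](C)=[C:8](/C1CC1)[C:5](C(F)(F)F)=[O:6]>>C[C:2](=O)[O:6]/[C:5](C(F)(F)F)=[C:8](/C1CC1)[C:1](C)=[O:3]`. The acyl carbon C2 carries a methyl group and a carbonyl oxygen, and it is bonded to O3. O3 is bonded to C1, which also bears a methyl group. C1 is double-bonded to C8, and C8 carries a cyclopropyl ring. C8 is also bonded to C5, which bears the trifluoromethyl group and the carbonyl oxygen O6. The step drawn here, read from left to right, is a 1,5-shift of an acyl group between the two oxygens of an enol ester of a 1,3-dicarbonyl compound.

What must change is plain from the drawing. O6-C2 forms and O3-C2 breaks. C5-C8 rises to a double bond, and so does C1-O3. O6-C5 drops to a single bond, and so does C8-C1.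

What the drawing leaves open is a set of questions. How high is the saddle point? How do the two sides stand to each other? And how far does each answer depend on the level of theory? The saddle point and the minima on both sides were optimised at B3LYP-D3(BJ)/def2-SVP, and every other level here is a single point on those geometries.

What follows is electronic energy at B3LYP-D3(BJ)/def2-SVP in the gas phase wherever nothing else is named, with each barrier counted from the reactant at its lowest located minimum. So how high is the saddle point at the geometry's own level? The calculation finds a barrier of 13.1 kcal/mol in electronic energy above the reactant at its lowest located minimum at B3LYP-D3(BJ)/def2-SVP in the gas phase. For the two sides, it gives a reaction energy in electronic energy between the separate, relaxed molecules of the two sides at B3LYP-D3(BJ)/def2-SVP in the gas phase that comes to 0.8 kcal/mol.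

A sceptic asks next what a second functional makes of those geometries. On those geometries the step shows a barrier of 17.3 kcal/mol in electronic energy above the reactant at its lowest located minimum at M06-2X/6-31G(d)//B3LYP-D3(BJ)/def2-SVP in the gas phase. The two sides come out with a reaction energy in electronic energy between the separate, relaxed molecules of the two sides at M06-2X/6-31G(d)//B3LYP-D3(BJ)/def2-SVP in the gas phase that comes to 0.6 kcal/mol. How large is the shift? In electronic energy in the gas phase, the change from B3LYP-D3(BJ)/def2-SVP to M06-2X/6-31G(d)//B3LYP-D3(BJ)/def2-SVP raises the barrier, counted from the reactant at its lowest located minimum, by 4.2 kcal/mol.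

Now keep that functional and change the basis set: what then? Here the step has a barrier of 17.7 kcal/mol in electronic energy above the reactant at its lowest located minimum at M06-2X/def2-TZVP//B3LYP-D3(BJ)/def2-SVP in the gas phase. Its two sides show a reaction energy in electronic energy between the separate, relaxed molecules of the two sides at M06-2X/def2-TZVP//B3LYP-D3(BJ)/def2-SVP in the gas phase that comes to 0.9 kcal/mol. In electronic energy in the gas phase, the change from B3LYP-D3(BJ)/def2-SVP to M06-2X/def2-TZVP//B3LYP-D3(BJ)/def2-SVP raises the barrier, counted from the reactant at its lowest located minimum, by 4.6 kcal/mol.

The same questions go to a third functional, with the basis set held. The computed saddle point stands at a barrier of 16.2 kcal/mol in electronic energy above the reactant at its lowest located minimum at ωB97X-D/def2-TZVP//B3LYP-D3(BJ)/def2-SVP in the gas phase. Between the two sides lies a reaction energy in electronic energy between the separate, relaxed molecules of the two sides at ωB97X-D/def2-TZVP//B3LYP-D3(BJ)/def2-SVP in the gas phase that comes to 1.2 kcal/mol. In electronic energy in the gas phase, the change from B3LYP-D3(BJ)/def2-SVP to ωB97X-D/def2-TZVP//B3LYP-D3(BJ)/def2-SVP raises the barrier, counted from the reactant at its lowest located minimum, by 3.1 kcal/mol.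

One functional remains to be asked, again with that basis set. On the same geometries the step comes to a barrier of 15.5 kcal/mol in electronic energy above the reactant at its lowest located minimum at ωB97M-V/def2-TZVP//B3LYP-D3(BJ)/def2-SVP in the gas phase. For the two sides, this calculation has a reaction energy in electronic energy between the separate, relaxed molecules of the two sides at ωB97M-V/def2-TZVP//B3LYP-D3(BJ)/def2-SVP in the gas phase that comes to 0.9 kcal/mol. What is the shift this time? In electronic energy in the gas phase, the change from B3LYP-D3(BJ)/def2-SVP to ωB97M-V/def2-TZVP//B3LYP-D3(BJ)/def2-SVP raises the barrier, counted from the reactant at its lowest located minimum, by 2.4 kcal/mol.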